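What stands on the reacting atoms? In the diene `[CH2:2]=[CH:5]/[CH:1]=[CH:4]/C#N` a cyano group sits on C4, while C2 is an unsubstituted methylene end. In the alkene `C/[CH:3]=[CH:9]/[N+](=O)[O-]` a methyl group sits on C3 and a nitro group on C9. The new bonds C2-C3 and C4-C9 form, and the product `C[C@H]1CC=C[C@@H](C#N)[C@@H]1[N+](=O)[O-]` holds a six-membered ring. The transition state is exo, its reacting atoms forming a ring of six atoms.

How high should the climb be? The forecaster reasoned that both the cyano group and the nitro group pull electrons away, so that the two partners would be poorly matched. It reasoned that this mismatch should push the barrier up, and that the methyl group on C3 should add to the cost. For the reaction energy, the forecaster expected the trade of two pi bonds for two sigma bonds to release a good deal of energy. It thought that three neighbouring substituents on the ring should take some of that release away.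

Before any number, what has to be fixed is the convention: what follows is electronic energy at ωB97M-V/def2-TZVP on geometries from B3LYP-D3(BJ)/def2-SVP in the gas phase wherever nothing else is named, with each barrier counted from the separated molecules. For the saddle point the calculation finds a barrier of 19.7 kcal/mol in electronic energy above the separated molecules at ωB97M-V/def2-TZVP//B3LYP-D3(BJ)/def2-SVP in the gas phase. On that height, the blind forecast of 23.0 kcal/mol for the barrier in electronic energy above the separated molecules at ωB97M-V/def2-TZVP//B3LYP-D3(BJ)/def2-SVP in the gas phase was 3.3 kcal/mol too high. Across the whole step the computed result is a reaction energy in electronic energy between the separate, relaxed molecules of the two sides at ωB97M-V/def2-TZVP//B3LYP-D3(BJ)/def2-SVP in the gas phase that comes to -43.5 kcal/mol. The blind forecast of -33.0 kcal/mol for the reaction energy in electronic energy between the separate, relaxed molecules of the two sides at ωB97M-V/def2-TZVP//B3LYP-D3(BJ)/def2-SVP in the gas phase was 10.5 kcal/mol too high.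

Which kind of energy is meant? With the vibrations' lowest level counted in, going from electronic energy to electronic energy with zero-point energy at B3LYP-D3(BJ)/def2-SVP in the gas phase raises the barrier, counted from the separated molecules, by 2.1 kcal/mol. For the thermal step, going from electronic energy to enthalpy at B3LYP-D3(BJ)/def2-SVP in the gas phase raises the barrier, counted from the separated molecules, by 1.1 kcal/mol. The free energy of activation is the difference in free energy between the saddle point and the starting molecules, the quantity that enters a rate expression. Here one obtains a barrier of 35.5 kcal/mol in free energy (harmonic, 1 atm) above the separated molecules at ωB97M-V/def2-TZVP//B3LYP-D3(BJ)/def2-SVP in the gas phase. With the other treatment of the soft vibrations it becomes a barrier of 36.0 kcal/mol in free energy (low modes after Grimme, 1 atm) above the separated molecules at ωB97M-V/def2-TZVP//B3LYP-D3(BJ)/def2-SVP in the gas phase. In the other standard state the harmonic value is a barrier of 33.6 kcal/mol in free energy (harmonic, 1 M) above the separated molecules at ωB97M-V/def2-TZVP//B3LYP-D3(BJ)/def2-SVP in the gas phase.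

What does the choice of functional do on the same geometries? Side by side, keeping the structures of the saddle point and of the minima on both sides as B3LYP-D3(BJ)/def2-SVP gave them, the barrier in electronic energy above the separated molecules in the gas phase is 12.5 kcal/mol at B3LYP-D3(BJ)/def2-SVP, 18.5 kcal/mol at M06-2X/def2-TZVP, 10.7 kcal/mol at PBE0-D3(BJ)/def2-SVP, 16.6 kcal/mol at ωB97X-D/def2-SVP and 19.7 kcal/mol at ωB97M-V/def2-TZVP.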